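`CO/[C:2]([CH:3]=[CH2:5])=[CH:6]\COC/[CH:1]=[CH:7]/C(F)(F)F`

A: The bonds to make are C5-C7 and C6-C1, in `CO/[C:2]([CH:3]=[CH2:5])=[CH:6]\COC/[CH:1]=[CH:7]/C(F)(F)F>>CO[C:2]1=[CH:3][CH2:5][C@H:7](C(F)(F)F)[C@H:1]2COC[C@H:6]12`.

B: And what has to give way?

A: As drawn, nothing breaks outright. C5-C3, C2-C6 and C7-C1 each drop to a single bond, and C3-C2 rises to a double bond.

B: What links the reacting ends, and what do they carry?

A: A chain through the ether oxygen joins C6 to C1 in the reactant. C2 carries the methoxy group and C7 the trifluoromethyl group. The product has a six-membered ring of C2, C3, C5, C7, C1 and C6, and a five-membered ring that holds the ether oxygen and shares C1-C6 with it.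

B: What class of step is this?

A: As drawn, from left to right, this step is an intramolecular Diels-Alder reaction.

B: Which structures do the energies rest on?

A: The saddle point, which is trans, and the minima on both sides were optimised at B3LYP-D3(BJ)/def2-SVP. Each other level is a single point on those structures.

B: How far does the barrier differ from level to level? What does going to B3LYP-D3(BJ)/6-31G(d) do to it?

A: What follows is electronic energy at B3LYP-D3(BJ)/def2-SVP in the gas phase wherever nothing else is named, with each barrier counted from the reactant at its lowest located minimum. Set against B3LYP-D3(BJ)/def2-SVP, B3LYP-D3(BJ)/6-31G(d)//B3LYP-D3(BJ)/def2-SVP moves the barrier, counted from the reactant at its lowest located minimum, by 0.0 kcal/mol, which counts as about the same, both in electronic energy in the gas phase.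

B: And going to ωB97X-D/6-311+G(d,p)?

A: Set against B3LYP-D3(BJ)/def2-SVP, ωB97X-D/6-311+G(d,p)//B3LYP-D3(BJ)/def2-SVP raises the barrier, counted from the reactant at its lowest located minimum, by 6.2 kcal/mol, both in electronic energy in the gas phase.

B: Where does that leave the barriers themselves?

A: Keeping the structures of the saddle point and of the minima on both sides as B3LYP-D3(BJ)/def2-SVP gave them, the barrier in electronic energy above the reactant at its lowest located minimum in the gas phase is 17.8 kcal/mol at B3LYP-D3(BJ)/def2-SVP, 17.8 kcal/mol at B3LYP-D3(BJ)/6-31G(d) and 24.0 kcal/mol at ωB97X-D/6-311+G(d,p).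

B: What separates the two ends of the step?

A: The calculation has a reaction energy of -40.2 kcal/mol in electronic energy between the separate, relaxed molecules of the two sides at B3LYP-D3(BJ)/def2-SVP in the gas phase.

B: And at the other two levels?

A: Beside it stand a reaction energy of -40.2 kcal/mol in electronic energy between the separate, relaxed molecules of the two sides at B3LYP-D3(BJ)/6-31G(d)//B3LYP-D3(BJ)/def2-SVP in the gas phase and a reaction energy of -42.9 kcal/mol in electronic energy between the separate, relaxed molecules of the two sides at ωB97X-D/6-311+G(d,p)//B3LYP-D3(BJ)/def2-SVP in the gas phase.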